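Notes on a step I want to be able to run in my head. The forecaster saw the structures, the bonds that change, the level, the medium and the question, and it saw no number of the calculation. All it had to work from was the drawing.

The step as drawn: `C[N:6](C)Cc1ccoc1.C[CH2:3][Br:4]>>C[N+:6](C)(Cc1ccoc1)[CH2:3]C.[Br-:4]`.

As drawn, from left to right, this step is a Menshutkin reaction (an amine with an alkyl halide).

Partner A is `C[N:6](C)Cc1ccoc1`, which bears N6, and partner B is `C[CH2:3][Br:4]`, which bears C3 and Br4.

Reading the drawing: N6 carries two methyl groups and a methylene group, and that methylene is joined to a five-membered furan ring. N6 has no hydrogen on it. C3 is the methylene carbon of the ethyl group, and it carries Br4. N6-C3 forms and C3-Br4 breaks. On the right of the arrow N6 bears a formal positive charge, and Br4 stands alone as bromide.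

The forecaster reasoned that the furylmethyl arm would pull a little density away from N6 through the methylene spacer. The forecaster expected N6 to be slightly less nucleophilic than the nitrogen of a simple trialkylamine. The forecaster judged the other partner a good target with a primary carbon and a good leaving group. From those two points a single figure was guessed for the barrier above the separated molecules. A figure was guessed for each changing bond as well. At the transition state C3-Br4 should be stretched past its normal length. N6-C3 should still be noticeably longer than the finished bond. The forecaster reasoned that a step only mildly exergonic and building charge would reach its transition state roughly midway through the bond changes. The forecaster concluded that the transition state would be central.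

Now the calculation. It locates a saddle point with a single imaginary frequency of 393i cm-1, and along the path the bonds change in one stage. N6-C3 makes up 55% of the stretching of the two forming and breaking bonds in the imaginary mode, and C3-Br4 makes up 45% of the stretching of the two forming and breaking bonds in the imaginary mode.

What do the frontier orbitals look like? Partner A has the HOMO of partner A at -6.0 eV at B3LYP-D3(BJ)/ma-def2-SVP (with p functions on hydrogen), and partner B has the LUMO of partner B at -0.6 eV at B3LYP-D3(BJ)/ma-def2-SVP (with p functions on hydrogen). For the pairing of the two partners, the gap from the HOMO of partner B to the LUMO of partner A at B3LYP-D3(BJ)/ma-def2-SVP (with p functions on hydrogen), 7.6 eV, is larger than the gap from the HOMO of partner A to the LUMO of partner B at B3LYP-D3(BJ)/ma-def2-SVP (with p functions on hydrogen), 5.4 eV.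

Then the energies. Energies are given in electronic energy at ωB97M-V/def2-TZVP//B3LYP-D3(BJ)/ma-def2-SVP (with p functions on hydrogen) in a conductor-like polarizable continuum model of acetonitrile, unless something else is named, and a barrier is counted from the separated molecules; the geometries were optimised in that medium too. Between the two ends of the step stands a reaction energy in electronic energy between the separate, relaxed molecules of the two sides at ωB97M-V/def2-TZVP//B3LYP-D3(BJ)/ma-def2-SVP (with p functions on hydrogen) in a conductor-like polarizable continuum model of acetonitrile that comes to -24.1 kcal/mol.

How does the climb divide between the partners? The 0.6 kcal/mol of electronic energy to distort partner A, the 16.2 kcal/mol of electronic energy to distort partner B and the electronic interaction energy of -10.7 kcal/mol between them add up to the barrier of 6.1 kcal/mol in electronic energy above the separated molecules at B3LYP-D3(BJ)/ma-def2-SVP (with p functions on hydrogen) in a conductor-like polarizable continuum model of acetonitrile. The electronic distortion energy of partner B at B3LYP-D3(BJ)/ma-def2-SVP (with p functions on hydrogen) in a conductor-like polarizable continuum model of acetonitrile, 16.2 kcal/mol, is larger than that of partner A, 0.6 kcal/mol.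

Next comes a barrier in electronic energy above the separated molecules at ωB97M-V/def2-TZVP//B3LYP-D3(BJ)/ma-def2-SVP (with p functions on hydrogen) in a conductor-like polarizable continuum model of acetonitrile that comes to 12.4 kcal/mol. The blind forecast of 22.0 kcal/mol for the barrier in electronic energy above the separated molecules at ωB97M-V/def2-TZVP//B3LYP-D3(BJ)/ma-def2-SVP (with p functions on hydrogen) in a conductor-like polarizable continuum model of acetonitrile came out 9.6 kcal/mol too high.

On to the geometry, one bond at a time. For the new bond, the path ends with N6-C3 at 1.53 Å at the product end of the path, and the saddle point has N6-C3 at 2.33 Å at the transition state. The forecast of 2.10 Å for N6-C3 came out 0.23 Å too short.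

For the carbon-bromine bond, the path starts from C3-Br4 at 2.00 Å at the reactant end of the path, and the saddle point has C3-Br4 at 2.44 Å at the transition state. The forecast of 2.50 Å for C3-Br4 came out 0.06 Å too long, which counts as a hit.

How far has each bond come, and where does the electron density sit? By bond order is meant the Wiberg bond order in the IAO basis, by charge the IAO charge, at B3LYP-D3(BJ)/ma-def2-SVP (with p functions on hydrogen). The bromine carries -0.17 e on Br4 at the reactant end of the path and then -0.59 e on Br4 at the transition state. The nitrogen carries -0.25 e on N6 at the reactant end of the path and then -0.15 e on N6 at the transition state. The attacked carbon carries -0.22 e on C3 at the reactant end of the path and then -0.09 e on C3 at the transition state.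

The saddle point has N6-C3 with a bond order of 0.27 and C3-Br4 with a bond order of 0.52. N6-C3 has made 29% of its change in bond order, and C3-Br4 has made 46% of its change in bond order. The calculation also has a synchronicity of 0.77 at the transition state. On average the two forming and breaking bonds stand at 37% of their change in bond order at the transition state. The blind forecast that the transition state would be central does not hold: the transition state is early.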